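`[CH2:8]=[O+:7][O-:4].C1CC1C[OH:1]`

Two bonds have to be made and one broken: C8-O1 and O4-H1 form, and O1-H1 breaks. In addition, C8-O7 drops to a single bond. The reaction as drawn is `[CH2:8]=[O+:7][O-:4].C1CC1C[OH:1]>>C1CC1C[O:1][CH2:8][O:7][OH:4]`. As drawn, from left to right, this step is an addition of the O-H bond of a single water or alcohol molecule across a carbonyl oxide, computed in the gas phase.

On the left stand two molecules. In `[CH2:8]=[O+:7][O-:4]`, C8 is a methylene carbon joined by a double bond to O7, which carries the formal positive charge. O7 is also joined to the terminal atom O4, which carries the formal negative charge. In `C1CC1C[OH:1]`, O1 bears H1 and is joined to a methylene carbon. The carbon skeleton of this alcohol continues into a ring of three carbons. On the right stands one molecule, `C1CC1C[O:1][CH2:8][O:7][OH:4]`. Read atom by atom, it has O1 joined to C8, C8 joined to O7, O7 joined to O4, and O4 bearing the former H1. As drawn, H1 has moved from O1 to O4. The drawing settles which atoms end up joined to which; it leaves open how high the path climbs, where on it the transition state stands, and how the bond changes relate in time.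

To follow the path, two conventions are needed. Unless the sentence names something else, read every energy as electronic energy at B3LYP-D3(BJ)/def2-SVP in the gas phase and every barrier as measured from the complex of the two partners. By bond order is meant the Wiberg bond order in the IAO basis, by charge the IAO charge.

The bonds to read along the way are C8-O1, O4-H1 and O1-H1. 1% into the stretch of the path in which the bonds change, the electronic energy at B3LYP-D3(BJ)/def2-SVP in the gas phase stands at 1.5 kcal/mol above the complex of the two partners; C8-O1 is 2.31 Å long (bond order 0.15), O4-H1 is 1.81 Å long (0.11), O1-H1 is 0.99 Å long (0.76). C8-O1, O4-H1 and O1-H1 are read again at a second point. 26% into that stretch the energy stands at 2.7 kcal/mol; C8-O1 is 2.04 Å long (bond order 0.32), O4-H1 is 1.63 Å long (0.19), O1-H1 is 1.03 Å long (0.68). From the point at 26% of that stretch the energy has 43.5 kcal/mol yet to fall to the minimum at the product end of the path. The calculation finds a reaction energy that comes to -40.8 kcal/mol between the minima at the two ends of the path, in electronic energy at B3LYP-D3(BJ)/def2-SVP in the gas phase.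

How high is the barrier? The path has a barrier that comes to 2.7 kcal/mol above the complex of the two partners, in electronic energy at B3LYP-D3(BJ)/def2-SVP in the gas phase. Beside it stands a barrier that comes to 2.1 kcal/mol above the complex of the two partners, in electronic energy at ωB97M-V/def2-TZVP//B3LYP-D3(BJ)/def2-SVP in the gas phase.

Where does the transition state lie? 26% of the stretch of the path in which the bonds change lies before the transition state. At the transition state the three forming and breaking bonds stand, on average, at 18% of their change in bond order; under 40% counts as early and over 60% as late, so it is early; the per cent of the stretch measures something else, the place on the way. How do C8-O1 and O1-H1 compare at the transition state? C8-O1 is further along than O1-H1 at the transition state. The path has a single stage. Do O4-H1 and O1-H1 change one after the other, or in concert? Along the path O4-H1 and O1-H1 change together.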